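`C[C:1]#[N+:9][O-:4].CO/[CH:6]=[CH:2]/C=O`

Notes to self on the bookkeeping of this cycloaddition. C1-C2 forms and O4-C6 forms. Those are the only two new bonds, and nothing on the list breaks outright. The whole labelled reaction is `C[C:1]#[N+:9][O-:4].CO/[CH:6]=[CH:2]/C=O>>CO[C@H:6]1[O:4][N:9]=[C:1](C)[C@@H:2]1C=O`.

The partners. `C[C:1]#[N+:9][O-:4]` carries the chain C1, N9, O4, with a methyl group on C1, a formal positive charge on N9 and a formal negative charge on O4. `CO/[CH:6]=[CH:2]/C=O` carries the double bond between C6 and C2, with the methoxy group on C6 and the aldehyde group on C2. In the product `CO[C@H:6]1[O:4][N:9]=[C:1](C)[C@@H:2]1C=O` the carbon end of the chain is joined to the carbon bearing the aldehyde, and the oxygen end is joined to the carbon bearing the methoxy group. The ring as drawn runs C6, O4, N9, C1, C2, which makes five atoms.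

The bonds inside the partners go along with this. C1-N9 drops to a double bond in the drawing. C2-C6 drops to a single bond. N9-O4 is drawn single on both sides, and I leave it there.

At the transition state the reacting atoms form a ring of five atoms, and the aldehyde carbonyl group is s-trans to the reacting double bond beside it.

Questions to carry along the path. How high is the top? Where on the path does the transition state lie? How long are C1-C2 and O4-C6 there, and what are their bond orders? Does the path run in one go, or is there a halt on the way? Where does each new bond get halfway through its change? What does the product end look like?

Conventions, said once. For the energies, the level is B3LYP-D3(BJ)/def2-SVP in the gas phase and the energies are given in electronic energy, unless something else is named; a barrier is counted from the complex of the two partners. For the bonding numbers, by bond order is meant the Wiberg bond order in the IAO basis, by charge the IAO charge.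

Start with the overall shape of the path: the path runs in one stage.

Next, the top of the profile, where the things to look at are the two gaps across the ring. In the calculation, 33% into the stretch of the path in which the bonds change, the electronic energy at B3LYP-D3(BJ)/def2-SVP in the gas phase stands at 15.3 kcal/mol above the complex of the two partners; C1-C2 is 2.18 Å long (bond order 0.29), O4-C6 is 2.26 Å long (0.24). As for its place, the transition state lies at 33% of the stretch of the path in which the bonds change, and judged by how far the bond changes have come, the transition state is early.

The height of that point is the path's own barrier, which comes out as a 15.3 kcal/mol barrier in electronic energy above the complex of the two partners at B3LYP-D3(BJ)/def2-SVP in the gas phase. A single-point energy on the same geometry yields a 17.2 kcal/mol barrier in electronic energy above the complex of the two partners at ωB97M-V/def2-TZVP//B3LYP-D3(BJ)/def2-SVP in the gas phase.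

Past the top, the thing to watch is the halfway mark of each new bond. On the carbon side, C1-C2 reaches half of its change at 46% of the stretch of the path in which the bonds change. On the oxygen side, O4-C6 reaches half of its change at 58% of that stretch.

What remains is the far end of the stretch. There the ring is closed, and the lengths and bond orders of the two new bonds can be set against ordinary single bonds. At that end of the computed path, 100% into the stretch of the path in which the bonds change, the electronic energy at B3LYP-D3(BJ)/def2-SVP in the gas phase stands at 23.4 kcal/mol below the complex of the two partners; C1-C2 is 1.54 Å long (bond order 0.94), O4-C6 is 1.56 Å long (0.83).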